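`CC[C:6]#[N+:1][O-:7].CS[CH:4]=[CH2:2]`

What has to happen to the bonds? Two new bonds have to be made, C6-C4 and O7-C2, and no bond is cut outright. The partners are `CC[C:6]#[N+:1][O-:7]`, in which C6 carries the ethyl group and N1 stands between C6 and O7, and `CS[CH:4]=[CH2:2]`, in which C4 carries the methylthio group and C2 is the methylene end. In the product `CC[C:6]1=[N:1][O:7][CH2:2][C@@H:4]1SC` the triple bond C6-N1 drops to a double bond and the double bond C4-C2 drops to a single bond. The ring of the drawn product holds five atoms. At the saddle point the reacting atoms C6, N1, O7, C2 and C4 form a ring of five atoms as well.

The structures say which bonds change; they are silent on the height of the climb. How high is the barrier, and how does that number depend on the level at which it is evaluated? Before any energy is quoted, the convention has to be known: barriers are counted from the separated molecules; unless something else is named they are given in electronic energy, in the gas phase, at B3LYP-D3(BJ)/def2-SVP. The saddle point and the minima on both sides were optimised at that level, and every other level is a single point on those geometries.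

What do the levels give for the barrier? Taken one after another, on the geometries optimised at B3LYP-D3(BJ)/def2-SVP, the saddle point's and those of the minima on both sides, the barrier in electronic energy above the separated molecules in the gas phase comes to 11.1 kcal/mol at B3LYP-D3(BJ)/def2-SVP, 19.0 kcal/mol at B3LYP/def2-SVP, 9.9 kcal/mol at B3LYP-D3(BJ)/6-31G(d), 19.3 kcal/mol at M06-2X/def2-TZVP, 16.5 kcal/mol at ωB97X-D/6-311+G(d,p) and 15.2 kcal/mol at ωB97X-D/def2-SVP.

What does the step release? At the geometry's own level the calculation finds a reaction energy in electronic energy between the separate, relaxed molecules of the two sides at B3LYP-D3(BJ)/def2-SVP in the gas phase that comes to -42.1 kcal/mol. With the dispersion term left out there is a reaction energy in electronic energy between the separate, relaxed molecules of the two sides at B3LYP/def2-SVP//B3LYP-D3(BJ)/def2-SVP in the gas phase that comes to -34.4 kcal/mol. The other basis set brings a reaction energy in electronic energy between the separate, relaxed molecules of the two sides at B3LYP-D3(BJ)/6-31G(d)//B3LYP-D3(BJ)/def2-SVP in the gas phase that comes to -46.1 kcal/mol. Next stands a reaction energy in electronic energy between the separate, relaxed molecules of the two sides at M06-2X/def2-TZVP//B3LYP-D3(BJ)/def2-SVP in the gas phase that comes to -43.5 kcal/mol. The remaining two levels yield a reaction energy in electronic energy between the separate, relaxed molecules of the two sides at ωB97X-D/6-311+G(d,p)//B3LYP-D3(BJ)/def2-SVP in the gas phase that comes to -45.2 kcal/mol and a reaction energy in electronic energy between the separate, relaxed molecules of the two sides at ωB97X-D/def2-SVP//B3LYP-D3(BJ)/def2-SVP in the gas phase that comes to -47.5 kcal/mol.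

Now the shifts against the geometry's own level, in the same order. What is the part of the dispersion term? Here at B3LYP-D3(BJ)/def2-SVP, in electronic energy, the D3(BJ) dispersion term lowers the barrier, counted from the separated molecules, by 7.9 kcal/mol. And a change of basis set alone? In that case going from B3LYP-D3(BJ)/def2-SVP to B3LYP-D3(BJ)/6-31G(d)//B3LYP-D3(BJ)/def2-SVP, in electronic energy in the gas phase, lowers the barrier, counted from the separated molecules, by 1.2 kcal/mol. For the next level, going from B3LYP-D3(BJ)/def2-SVP to M06-2X/def2-TZVP//B3LYP-D3(BJ)/def2-SVP, in electronic energy in the gas phase, raises the barrier, counted from the separated molecules, by 8.2 kcal/mol. Then, going from B3LYP-D3(BJ)/def2-SVP to ωB97X-D/6-311+G(d,p)//B3LYP-D3(BJ)/def2-SVP, in electronic energy in the gas phase, raises the barrier, counted from the separated molecules, by 5.4 kcal/mol. Finally, going from B3LYP-D3(BJ)/def2-SVP to ωB97X-D/def2-SVP//B3LYP-D3(BJ)/def2-SVP, in electronic energy in the gas phase, raises the barrier, counted from the separated molecules, by 4.1 kcal/mol.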